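What stands on the reacting atoms? In `[CH:8]#[N+:4][NH-:6]` the chain runs C8, N4, N6. C8 carries one hydrogen, N4 a formal positive charge, and N6 a hydrogen and a formal negative charge. In `FC(F)(F)c1ccc([C:3]#[CH:5])cc1` C3 bears the aryl ring, with a trifluoromethyl group at the ring's opposite end, and C5 bears only a hydrogen.

Which bonds must be made? C8-C3 forms and N6-C5 forms, and the reacting atoms make a ring of five atoms at the transition state. In the product `FC(F)(F)c1ccc(-[c:3]2[cH:8][n:4][nH:6][cH:5]2)cc1` the aryl group sits on C3, between C8 and C5.

What would one expect for the climb? The forecaster reasoned that the carbon end of the three-atom partner should go to the hydrogen-bearing alkyne carbon. It reasoned that the nitrogen end should seek the carbon that steadies developing negative charge. The forecaster judged the pairing drawn here to be the poorer of the two orientations, so its barrier should lie above the other's. It thought that this partner reacts readily and pays little to distort, so that the climb should stay small.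

And for the energy released? The forecaster expected a strongly negative reaction energy, since two pi bonds would turn into two sigma bonds in a stabilised five-membered ring.

How are the energies counted? A convention comes before any value: unless something else is named, an energy here is an electronic energy at ωB97M-V/def2-TZVP on geometries from B3LYP-D3(BJ)/def2-SVP in the gas phase, and a barrier is counted from the separated molecules.

How high is the saddle point? The calculation finds a barrier in electronic energy above the separated molecules at ωB97M-V/def2-TZVP//B3LYP-D3(BJ)/def2-SVP in the gas phase that comes to 9.1 kcal/mol. The blind forecast of 12.0 kcal/mol for the barrier in electronic energy above the separated molecules at ωB97M-V/def2-TZVP//B3LYP-D3(BJ)/def2-SVP in the gas phase came out 2.9 kcal/mol too high.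

Where does the product lie? The ring closure comes with a reaction energy of -111.0 kcal/mol in electronic energy between the separate, relaxed molecules of the two sides at ωB97M-V/def2-TZVP//B3LYP-D3(BJ)/def2-SVP in the gas phase. On this energy, the blind forecast of -78.0 kcal/mol for the reaction energy in electronic energy between the separate, relaxed molecules of the two sides at ωB97M-V/def2-TZVP//B3LYP-D3(BJ)/def2-SVP in the gas phase came out 33.0 kcal/mol too high.

What if the count starts from the complex? The same saddle point then shows a barrier in electronic energy above the complex of the two partners at ωB97M-V/def2-TZVP//B3LYP-D3(BJ)/def2-SVP in the gas phase that comes to 12.4 kcal/mol.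

What do other levels give? On the geometries optimised at B3LYP-D3(BJ)/def2-SVP, the saddle point's and those of the minima on both sides, the barrier in electronic energy above the separated molecules in the gas phase comes to 6.5 kcal/mol at B3LYP-D3(BJ)/def2-SVP, 5.3 kcal/mol at B3LYP-D3(BJ)/6-31G(d), 8.6 kcal/mol at M06-2X/6-311+G(d,p) and 9.1 kcal/mol at ωB97M-V/def2-TZVP.

What does a surrounding medium do? For acetonitrile, going from the gas phase to the SMD (solvation model based on density) continuum model of acetonitrile at B3LYP-D3(BJ)/def2-SVP, in electronic energy, raises the barrier, counted from the separated molecules, by 1.4 kcal/mol. For toluene, going from the gas phase to the SMD (solvation model based on density) continuum model of toluene at B3LYP-D3(BJ)/def2-SVP, in electronic energy, moves the barrier, counted from the separated molecules, by 0.5 kcal/mol, which counts as about the same.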